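Notes on this step, starting from the drawing: `CC(=O)c1c[c:3](=[O:1])[nH:8]cn1.[OH2:6]>>CC(=O)c1c[c:3]([OH:1])[n:8]cn1.[OH2:6]`. On the left, C3 is a ring carbon with the carbonyl oxygen O1 on it, and N8, right next to C3 in the ring, carries H8. The ring holds six atoms, two of them nitrogen, and an acetyl group stands on one of the ring carbons. That carbon is separated from C3 by one further ring carbon. The other partner is a single water molecule, with O6 and H6 as its reacting atoms. On the right, the former H6 sits on O1, the former H8 sits on O6, and N8 carries no hydrogen. Two bonds form, H8-O6 and O1-H6. Two break, H8-N8 and O6-H6. C3-O1 drops to a single bond. The water on the right keeps O6 and has swapped H6 for H8.

The step drawn here, read from left to right, is a tautomerisation by a 1,3-proton shift over one relay molecule.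

What has to be worked out is the height of the climb and the way the two hydrogens travel. Conventions for these notes: energies are given in electronic energy at B3LYP-D3(BJ)/ma-def2-SVP (with p functions on hydrogen) in a conductor-like polarizable continuum model of water and a barrier is counted from the complex of the two partners, unless something else is named; the geometries were optimised in that medium too. Also, the bond orders are of Wiberg's kind, in the IAO basis.

Start with H8 and H6. 26% of the way along the stretch of the path in which the bonds change, the electronic energy at B3LYP-D3(BJ)/ma-def2-SVP (with p functions on hydrogen) in a conductor-like polarizable continuum model of water lies 4.5 kcal/mol above the complex of the two partners; H8-O6 measures 1.60 Å (bond order 0.14), O1-H6 measures 1.58 Å (0.16), H8-N8 measures 1.05 Å (0.74), O6-H6 measures 1.00 Å (0.71).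

Where does the transition state lie? 52% of the stretch of the path in which the bonds change lies before the transition state.

How high is it? The climb comes out as a barrier that comes to 15.3 kcal/mol in electronic energy above the complex of the two partners at B3LYP-D3(BJ)/ma-def2-SVP (with p functions on hydrogen) in a conductor-like polarizable continuum model of water. Beside it stands a barrier that comes to 16.4 kcal/mol in electronic energy above the complex of the two partners at ωB97M-V/def2-TZVP//B3LYP-D3(BJ)/ma-def2-SVP (with p functions on hydrogen) in a conductor-like polarizable continuum model of water. The path runs in one stage.

How far have the four bonds come at the transition state? Early or late is judged here by the bond orders: on average the four forming and breaking bonds have come 49% of their way at the transition state (early under 40%, late over 60%), which makes it central; the place on the way, in per cent of the stretch, is a second measure.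

Do the bonds change together or one after the other? Along the path H8-O6 and H8-N8 change together. Likewise, along the path O1-H6 and O6-H6 change together. For the two bonds at H8, H8-O6 has made half of its change by 47% of the stretch of the path in which the bonds change, and H8-N8 has made half of its change by 48% of that stretch. For the two bonds at H6, O1-H6 has made half of its change by 57% of that stretch, and O6-H6 has made half of its change by 58% of that stretch.

How do the two new bonds compare at the transition state? At the transition state, O1-H6 is less advanced than H8-O6. And the two breaking bonds? At the transition state, O6-H6 is less advanced than H8-N8.

Then look at H8 and H6 again. 99% of the way along the stretch of the path in which the bonds change, the electronic energy at B3LYP-D3(BJ)/ma-def2-SVP (with p functions on hydrogen) in a conductor-like polarizable continuum model of water lies 6.0 kcal/mol above the complex of the two partners; H8-O6 measures 0.99 Å (bond order 0.73), O1-H6 measures 1.01 Å (0.69), H8-N8 measures 1.77 Å (0.14), O6-H6 measures 1.63 Å (0.16). The step as a whole comes with a 5.1 kcal/mol reaction energy in electronic energy between the minima at the two ends of the path at B3LYP-D3(BJ)/ma-def2-SVP (with p functions on hydrogen) in a conductor-like polarizable continuum model of water.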